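`COC(=O)[C:5]1=[C:7](C2CC2)[CH2:9][C:6](=[O:3])[CH2:1]1`

Let us start with what sits where on the ring. We have a five-membered ring with a ketone at C6, whose oxygen is O3, and C6 is flanked by two methylene carbons, C1 and C9. C1 is joined to C5, which bears the ester group. C9 is joined to C7, which bears the cyclopropyl group. C5 and C7 share the ring double bond, so both substituted carbons stand two bonds from the carbonyl carbon.

We write the step on the board: `COC(=O)[C:5]1=[C:7](C2CC2)[CH2:9][C:6](=[O:3])[CH2:1]1>>COC(=O)[C:5]([C:7](C1CC1)=[CH2:9])=[CH2:1].[C-:6]#[O+:3]`. As drawn, from left to right, this step is a cheletropic loss of carbon monoxide from a cyclic ketone to a diene.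

Reading across the two sides, C9-C6 and C1-C6 break, C9-C7 and C5-C1 rise to double bonds, and C7-C5 drops to a single bond. C6 leaves with O3 as carbon monoxide. The ester group and the cyclopropyl group stay on C5 and C7, neighbours on the backbone of the diene.

From the structures one would expect the climb to be paid for by two strong single bonds weakening at once as the carbonyl pi bond became the triple bond of the leaving fragment. The forecaster thought that the two substituents would act only through conjugation and would lower that climb a little. The forecaster reasoned that breaking two single bonds to release a small stable molecule would cost energy, and it expected the substituent conjugation to moderate that cost.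

Now we need a common footing for every energy on the board. Unless something else is named, an energy here is an electronic energy at ωB97M-V/def2-TZVP on geometries from B3LYP-D3(BJ)/def2-SVP in the gas phase, and a barrier is counted from the reactant at its lowest located minimum.

How high is the climb? For this saddle point the calculation gives a barrier of 59.8 kcal/mol in electronic energy above the reactant at its lowest located minimum at ωB97M-V/def2-TZVP//B3LYP-D3(BJ)/def2-SVP in the gas phase. The blind forecast of 47.0 kcal/mol for the barrier in electronic energy above the reactant at its lowest located minimum at ωB97M-V/def2-TZVP//B3LYP-D3(BJ)/def2-SVP in the gas phase lies 12.8 kcal/mol under the calculated value.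

A barrier needs a starting point, and we have two to write down. Walking the path back from the saddle point, we reach a barrier of 59.8 kcal/mol in electronic energy above the minimum at the reactant end of the path at ωB97M-V/def2-TZVP//B3LYP-D3(BJ)/def2-SVP in the gas phase.

Now we keep the geometries fixed and change only the level. On the geometries optimised at B3LYP-D3(BJ)/def2-SVP, the saddle point's and those of the minima on both sides, the barrier in electronic energy above the reactant at its lowest located minimum in the gas phase comes to 58.2 kcal/mol at B3LYP-D3(BJ)/def2-SVP, 58.0 kcal/mol at B3LYP/6-31G(d), 56.6 kcal/mol at B3LYP-D3(BJ)/6-31G(d), 62.0 kcal/mol at PBE0-D3(BJ)/def2-TZVP and 59.8 kcal/mol at ωB97M-V/def2-TZVP. One comparison at a time, then. Set against B3LYP-D3(BJ)/def2-SVP, B3LYP/6-31G(d)//B3LYP-D3(BJ)/def2-SVP moves the barrier, counted from the reactant at its lowest located minimum, by 0.2 kcal/mol, which counts as about the same, both in electronic energy in the gas phase. Next on the board, set against B3LYP-D3(BJ)/def2-SVP, B3LYP-D3(BJ)/6-31G(d)//B3LYP-D3(BJ)/def2-SVP lowers the barrier, counted from the reactant at its lowest located minimum, by 1.7 kcal/mol, both in electronic energy in the gas phase. And the remaining comparison: set against B3LYP-D3(BJ)/def2-SVP, PBE0-D3(BJ)/def2-TZVP//B3LYP-D3(BJ)/def2-SVP raises the barrier, counted from the reactant at its lowest located minimum, by 3.8 kcal/mol, both in electronic energy in the gas phase.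

Where does the step lead? It leads to the diene `C=C(C(=C)C1CC1)C(=O)OC` and carbon monoxide `[C-]#[O+]`. The path ends at a 29.5 kcal/mol reaction energy in electronic energy between the minima at the two ends of the path at ωB97M-V/def2-TZVP//B3LYP-D3(BJ)/def2-SVP in the gas phase. The geometry's own level has a 35.3 kcal/mol reaction energy in electronic energy between the minima at the two ends of the path at B3LYP-D3(BJ)/def2-SVP in the gas phase. The calculation adds a 30.7 kcal/mol reaction energy in electronic energy between the separate, relaxed molecules of the two sides at ωB97M-V/def2-TZVP//B3LYP-D3(BJ)/def2-SVP in the gas phase. The blind forecast of 15.0 kcal/mol for the reaction energy in electronic energy between the separate, relaxed molecules of the two sides at ωB97M-V/def2-TZVP//B3LYP-D3(BJ)/def2-SVP in the gas phase lies 15.7 kcal/mol under the calculated value.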